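`FC(F)(F)O[C:6](=[CH2:4])[N-:2][N+:8]#[C:7]c1ccccc1`

Which of C7-C4, C6-C4, N2-C6 and C7-N8 have to be made or broken in `FC(F)(F)O[C:6](=[CH2:4])[N-:2][N+:8]#[C:7]c1ccccc1>>FC(F)(F)O[C:6]1=[N:2][N:8]=[C:7](c2ccccc2)[CH2:4]1`? C7-C4 is the one new bond, and it joins the two ends of an open chain.

The step drawn here, read from left to right, is a 1,5-electrocyclisation of an N-vinyl nitrile imine.

What is the molecule on the left? It is a chain of five atoms, running C4, C6, N2, N8, C7. C4 is a terminal methylene, doubly bonded to C6. N2 carries a formal negative charge and N8 a formal positive charge, and N8 is triply bonded to C7.

What is the molecule on the right? It is a neutral five-membered ring with two neighbouring nitrogens in it. Both formal charges of the chain are gone.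

And the other three bonds from the opening question? Each pair of atoms is still bonded on the product side, so none of the three is lost. C6-C4 drops to a single bond. N2-C6 rises to a double bond. C7-N8, a triple bond in the chain, is a double bond in the ring. The methylene C4 now stands between C6 and C7, with single bonds to both.

What sits at the reacting atoms? C7 carries a phenyl ring, attached through one of the ring's carbons. C6 carries an oxygen, and that oxygen bears a trifluoromethyl group. C4 carries its two hydrogens and nothing else.

Reaction energies are differences between the reactant and the product, each at its lowest located minimum; the geometries come from B3LYP-D3(BJ)/def2-SVP and stay the same at both levels; electronic energies in the gas phase are used throughout.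

This step's reaction energy is -43.4 kcal/mol at M06-2X/def2-TZVP and -49.4 kcal/mol at ωB97M-V/def2-TZVP, a shift of -6.0 kcal/mol.

Over 133 counted steps of this class, the same change of level shifts the reaction energy by -5.8 kcal/mol in the median, by -6.5 kcal/mol to -5.1 kcal/mol in eight of ten; this step is among those counted and lies inside that span.

As to a further step of the class, take 5.8 kcal/mol off the value at M06-2X/def2-TZVP, and the result estimates its reaction energy at ωB97M-V/def2-TZVP, with a margin of 0.7 kcal/mol (how far the span above reaches from its median); the margin is on the shift between the two levels alone, not on how accurate either level is.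

For this step the rule yields -43.4 kcal/mol less 5.8 kcal/mol, that is -49.2 kcal/mol, against -49.4 kcal/mol at ωB97M-V/def2-TZVP, a gap of 0.2 kcal/mol, inside the margin.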